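What could the forecaster see? The structures, the bonds that change, the level and the medium. It saw no number of the calculation. I start from the same drawing: `O[CH3:7].C=[C:3]=[N:5][CH:4]=[O:9]>>C=[C:3](/[N:5]=[CH:4]\[OH:9])[CH2:7]O`. Here partner A is `[CH3:7]O`, which bears H7 and C7, and partner B is `C=[C:3]=[N:5][CH:4]=[O:9]`, which bears C3, C4, N5 and O9. I read the atoms one by one. C7 carries H7 and a hydroxyl group. Partner B is a chain: a methylene end, then C3, N5, C4 and O9. C7-C3 forms. O9-H7 forms. C7-H7 breaks. C4-O9 drops to a single bond, C4-N5 rises to a double bond and C3-N5 drops to a single bond. The reacting atoms make a ring of six: C7, H7, O9, C4, N5 and C3.

Now the forecaster's reasoning, in brief. The forecaster reasoned that the hard part would be the bond that breaks. It thought C7-H7 would be neither acidic nor weak. It reasoned, mistakenly, that nothing on C7 would stabilise the character developing as H7 leaves: the hydroxyl group does stabilise radical or positive character on that carbon. The forecaster expected the cumulene to be an excellent acceptor and O9 a good receiver of hydrogen. It reasoned that these should lower the cost somewhat. It concluded that the cleavage should still dominate the barrier. The forecaster expected C7-C3 to be still long at the saddle point. It reasoned that C7 would be only modestly pyramidalised there. It expected H7 to stand between C7 and O9, with C7-H7 stretched. The forecaster expected a central saddle point because both partial bonds should be well developed.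

I turn to the calculation, and I fix the convention before any energy: barriers are counted from the complex of the two partners; unless something else is named they are given in electronic energy, in the gas phase, at M06-2X/def2-TZVP//B3LYP-D3(BJ)/def2-SVP. I check the saddle point. It has a single imaginary frequency of 1441i cm-1. I check the path too: along the path the bonds change in one stage. Now the height. On the geometries optimised at B3LYP-D3(BJ)/def2-SVP, the saddle point's and those of the minima on both sides, the barrier in electronic energy above the complex of the two partners in the gas phase comes to 46.5 kcal/mol at B3LYP-D3(BJ)/def2-SVP, 47.9 kcal/mol at ωB97M-V/def2-TZVP and 47.9 kcal/mol at M06-2X/def2-TZVP. The blind forecast of 45.0 kcal/mol for the barrier in electronic energy above the complex of the two partners at M06-2X/def2-TZVP//B3LYP-D3(BJ)/def2-SVP in the gas phase lies 2.9 kcal/mol under the calculated value. The whole step carries a reaction energy in electronic energy between the minima at the two ends of the path at M06-2X/def2-TZVP//B3LYP-D3(BJ)/def2-SVP in the gas phase that comes to -22.6 kcal/mol.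

Where does the energy go at the saddle point? I look at the partners apart: the electronic distortion energy of partner B at B3LYP-D3(BJ)/def2-SVP in the gas phase, 32.1 kcal/mol, is larger than that of partner A, 26.3 kcal/mol. Against this stands an electronic interaction energy of -24.0 kcal/mol between the two distorted partners at the transition state at B3LYP-D3(BJ)/def2-SVP in the gas phase. Next, the orbitals. The gap from the HOMO of partner B to the LUMO of partner A at B3LYP-D3(BJ)/def2-SVP, 8.2 eV, is larger than the gap from the HOMO of partner A to the LUMO of partner B at B3LYP-D3(BJ)/def2-SVP, 6.1 eV.

Now the geometry. The optimised structure has C7-C3 at 2.11 Å at the transition state. The forecast of 2.15 Å for C7-C3 is 0.04 Å longer than the calculated value and counts as a hit. I move to the bond that breaks. It goes from C7-H7 at 1.11 Å at the reactant end of the path to C7-H7 at 1.34 Å at the transition state. The forecast of 1.40 Å for C7-H7 is 0.06 Å longer than the calculated value and counts as a hit. The receiving end has O9-H7 at 1.34 Å, against O9-H7 at 0.98 Å at the product end of the path.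

Last, the electrons, and they need a convention too: the charges are IAO charges and the bond orders are of Wiberg's kind, in the IAO basis, at B3LYP-D3(BJ)/def2-SVP. Partner A has given up 0.25 e of charge at the transition state, and partner B has taken up 0.25 e of charge at the transition state. I take the new bonds: the bond order of C7-C3 at the transition state, 0.37, and that of O9-H7, 0.34, are about the same. The bond that breaks has a bond order of 0.45 for C7-H7 at the transition state. Along the chain I find a bond order of 1.45 for C4-O9, a bond order of 1.41 for C4-N5 and a bond order of 1.43 for C3-N5. How far has each bond come? C7-C3 has made 37% of its change in bond order, O9-H7 has made 41% of its change in bond order, and C7-H7 has made 53% of its change in bond order. The three forming and breaking bonds have made 44% of their change in bond order on average, with a synchronicity of 0.90 at the transition state. On where the saddle point stands, the blind forecast that the transition state would be central holds: the saddle point is central.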